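`c1csc([C:1]#[N+:2][O-:7])c1.C1CC1[C:4]#[CH:8]`

Start with the drawing, and keep your pencil on the labelled atoms. In one partner C1 carries a thiophene ring and is tied to N2 by a triple bond; N2 carries O7, and the drawing puts a formal plus charge on N2 and a formal minus charge on O7. In the other partner the triple bond runs between C4 and C8: C4 carries a cyclopropyl ring, and C8 carries a hydrogen and nothing else. So you have a chain of three atoms, C1, N2 and O7, with a carbon at one end and an oxygen at the other, and a pair of carbons, C4 and C8, to bridge them. Here is the step as drawn: `c1csc([C:1]#[N+:2][O-:7])c1.C1CC1[C:4]#[CH:8]>>c1csc(-[c:1]2[n:2][o:7][cH:8][c:4]2C2CC2)c1`.

As drawn, from left to right, this step is a 1,3-dipolar cycloaddition of a nitrile oxide to an alkyne.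

Now read the bonds off that line. Two bonds form: C1-C4 is a new bond, and O7-C8 is a new bond. C1-N2 and C4-C8, triple on the left, are ring bonds on the right, and N2-O7 stands in that ring as well. The product has a five-membered ring, with the thiophene ring and the cyclopropyl ring on neighbouring carbons. C8 keeps its hydrogen.

Two conventions govern what comes next. The level is B3LYP-D3(BJ)/def2-SVP in the gas phase, the energies are given in electronic energy and a barrier is counted from the complex of the two partners, unless something else is named. The bond orders are of Wiberg's kind, in the IAO basis.

Where does the transition state lie? 26% of the stretch of the path in which the bonds change lies before the transition state. Keep your eye on C1-C4 and O7-C8 now. Once 25% of the stretch of the path in which the bonds change lies behind, the electronic energy at B3LYP-D3(BJ)/def2-SVP in the gas phase has come to 17.5 kcal/mol above the complex of the two partners; C1-C4 measures 2.26 Å (bond order 0.24), O7-C8 measures 2.27 Å (0.21).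

How high is the barrier? The calculation gives a barrier of 17.5 kcal/mol at B3LYP-D3(BJ)/def2-SVP in the gas phase, in electronic energy, above the complex of the two partners. Beside it stands a barrier of 20.0 kcal/mol at ωB97M-V/def2-TZVP//B3LYP-D3(BJ)/def2-SVP in the gas phase, in electronic energy, above the complex of the two partners.

How far have the bond changes come at the transition state? Judged by how far the bond changes have come at the transition state, 20% on average (under 40% early, over 60% late), the transition state is early; the per cent of the stretch says where it lies on the way, which is another measure. The path has a single stage.

Stay with C1 and C4, and with O7 and C8. Once 76% of the stretch of the path in which the bonds change lies behind, the electronic energy at B3LYP-D3(BJ)/def2-SVP in the gas phase has come to 25.8 kcal/mol below the complex of the two partners; C1-C4 measures 1.64 Å (bond order 0.97), O7-C8 measures 1.76 Å (0.83).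

In the calculation, from the point at 76% of that stretch the energy has 46.9 kcal/mol yet to fall to the minimum at the product end of the path. The computed step has a -72.7 kcal/mol reaction energy at B3LYP-D3(BJ)/def2-SVP in the gas phase, in electronic energy, between the minima at the two ends of the path.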